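`CC[C:5](=[CH2:4])[CH:2]=[O:1].C1C[CH:6]=[CH:8]O1>>CC[C:5]1=[CH:2][O:1][C@@H:8]2OCC[C@@H:6]2[CH2:4]1`

`Cl[C:5](=[CH2:4])[CH:2]=[O:1].C1C[CH:6]=[CH:8]O1>>Cl[C:5]1=[CH:2][O:1][C@H:8]2OCC[C@H:6]2[CH2:4]1`

As drawn, from left to right, either reaction is a hetero-Diels-Alder reaction of a heterodiene with an alkene.

One group separates the two structures: on C5 the ethyl member carries an ethyl group, and the chloro member carries a chlorine atom in that place. Nothing else differs in the starting materials. The aldehyde partner in each is a small unsaturated aldehyde: the terminal methylene carbon is C4, the substituted carbon is C5, the aldehyde carbon is C2 and its oxygen is O1. These four atoms make up the heterodiene. The alkene partner in both is dihydrofuran, a five-membered ring with one oxygen, whose double bond joins C6 and C8; C8 is the alkene carbon bonded to the ring oxygen. In both reactions two bonds form, C4-C6 and O1-C8, and none breaks outright. C4-C5, C2-O1 and C6-C8 each drop to a single bond, and C5-C2 rises to a double bond. C5, one of the two inner carbons of the heterodiene, gains no new bond itself; it stands next to C4, which does. Each product has a new six-membered ring of O1, C2, C5, C4, C6 and C8, fused along C6-C8 to the five-membered ring, and C8 ends up bonded to two oxygens.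

No lower barrier is named where the two lie within 1.0 kcal/mol; the energies at both levels rest on the geometries optimised at B3LYP-D3(BJ)/def2-SVP; both members' barriers are counted from the separated molecules; all barriers here are electronic energies in the gas phase. Each member's transition state is the exo one; the endo paths are not compared here.

At B3LYP-D3(BJ)/def2-SVP the calculation gives 14.7 kcal/mol for the ethyl member and 9.9 kcal/mol for the chloro member; the chloro member's is the lower by 4.8 kcal/mol.

The ethyl member's barrier stands at 18.6 kcal/mol and the chloro member's at 13.0 kcal/mol at B3LYP-D3(BJ)/def2-TZVP; between the two lies a gap of 5.6 kcal/mol, the chloro member being the lower.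

Between B3LYP-D3(BJ)/def2-SVP and B3LYP-D3(BJ)/def2-TZVP the two barriers move by +3.9 kcal/mol (the ethyl member) and +3.1 kcal/mol (the chloro member); the gap between the two, counted as the chloro member's barrier less the ethyl member's, changes from -4.8 kcal/mol to -5.6 kcal/mol, by 0.8 kcal/mol.

Over 110 counted pairs, made of 138 reactions of this class, a barrier's move has a median size of 3.7 kcal/mol, a gap's move one of 0.3 kcal/mol, and eight of ten gaps move by no more than 0.6 kcal/mol; where the gap is called at B3LYP-D3(BJ)/def2-SVP, in 65 pairs, the order holds at B3LYP-D3(BJ)/def2-TZVP in 63, turns in none and is too close to call in 2; this pair is among those counted.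

When a further pair of the class is taken up, the gap at B3LYP-D3(BJ)/def2-SVP carries over to B3LYP-D3(BJ)/def2-TZVP as it is, within 0.6 kcal/mol in eight cases of ten; the barriers themselves move at least twice as far: 3.7 kcal/mol in the median against 0.3 kcal/mol; the 0.6 kcal/mol comes from the spread of the gaps' moves and holds nothing of the error of either level.

This pair's own move of the gap, 0.8 kcal/mol, lies beyond the 0.6 kcal/mol of eight in ten; the pair's order holds: the chloro member has the lower barrier at B3LYP-D3(BJ)/def2-SVP and at B3LYP-D3(BJ)/def2-TZVP.

How often such an estimate holds was counted on some computed cases of the class; for further cases it may hold less often.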